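The diene `[CH2:4]=[CH:5][C:3](=[CH2:8])CC` carries an ethyl group on C3, one of its two inner carbons; C5 is the other inner carbon, and C4 and C8 are the methylene ends. In the partner `[CH2:6]=[C:9](Br)C=O` the carbon C9 bears both a bromine atom and the aldehyde group, while C6 is a bare methylene end.

Which bonds must change to reach `CC[C:3]1=[CH:5][CH2:4][CH2:6][C@:9](Br)(C=O)[CH2:8]1`? C4-C6 forms and C8-C9 forms. C4-C5, C3-C8 and C6-C9 each drop to a single bond, and C5-C3 rises to a double bond. The reacting atoms make a ring of six atoms at the transition state, which is exo and has the aldehyde's carbonyl group s-cis to the reacting C6-C9 double bond.

How high should the climb be? The forecaster reasoned that the aldehyde group would make the alkene a good partner for an alkyl-bearing diene. It thought that the barrier should therefore lie below that of a plain alkene. The forecaster argued that the orientation, with C3 and C9 one ring atom apart, would be the poorer pairing of the ends. It reasoned that joining C8 to a carbon loaded with bromine and aldehyde should cost something extra, and that the exo shape would add to the cost. For the reaction energy the forecaster expected a large release from turning two pi bonds into two sigma bonds. It thought that the quaternary bromo centre and the aldehyde's lost conjugation would trim this release.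

An energy needs its convention: barriers are counted from the separated molecules; unless something else is named they are given in electronic energy, in the gas phase, at ωB97M-V/def2-TZVP//B3LYP-D3(BJ)/def2-SVP. In that convention the saddle point stands for a 16.2 kcal/mol barrier in electronic energy above the separated molecules at ωB97M-V/def2-TZVP//B3LYP-D3(BJ)/def2-SVP in the gas phase. Concerning this height, the blind forecast of 19.0 kcal/mol for the barrier in electronic energy above the separated molecules at ωB97M-V/def2-TZVP//B3LYP-D3(BJ)/def2-SVP in the gas phase came out 2.8 kcal/mol too high. The ring closure comes with a reaction energy in electronic energy between the separate, relaxed molecules of the two sides at ωB97M-V/def2-TZVP//B3LYP-D3(BJ)/def2-SVP in the gas phase that comes to -50.0 kcal/mol. The blind forecast of -37.0 kcal/mol for the reaction energy in electronic energy between the separate, relaxed molecules of the two sides at ωB97M-V/def2-TZVP//B3LYP-D3(BJ)/def2-SVP in the gas phase came out 13.0 kcal/mol too high.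

From where else can the count start? The two partners form a complex, and from it the same saddle point means an 18.2 kcal/mol barrier in electronic energy above the complex of the two partners at ωB97M-V/def2-TZVP//B3LYP-D3(BJ)/def2-SVP in the gas phase.

What do other levels make of the same geometries? Set side by side, on the geometries optimised at B3LYP-D3(BJ)/def2-SVP, the saddle point's and those of the minima on both sides, the barrier in electronic energy above the separated molecules in the gas phase comes to 8.4 kcal/mol at B3LYP-D3(BJ)/def2-SVP, 11.8 kcal/mol at B3LYP-D3(BJ)/def2-TZVP, 15.5 kcal/mol at M06-2X/def2-TZVP, 9.4 kcal/mol at PBE0-D3(BJ)/def2-TZVP and 16.2 kcal/mol at ωB97M-V/def2-TZVP. For the basis set alone, in electronic energy in the gas phase, the change from B3LYP-D3(BJ)/def2-SVP to B3LYP-D3(BJ)/def2-TZVP//B3LYP-D3(BJ)/def2-SVP raises the barrier, counted from the separated molecules, by 3.5 kcal/mol.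

What does a surrounding medium do? For the polar one, going from the gas phase to a conductor-like polarizable continuum model of acetonitrile at B3LYP-D3(BJ)/def2-SVP, in electronic energy, raises the barrier, counted from the separated molecules, by 1.1 kcal/mol. With the other model, going from the gas phase to the SMD (solvation model based on density) continuum model of acetonitrile at B3LYP-D3(BJ)/def2-SVP, in electronic energy, moves the barrier, counted from the separated molecules, by 0.7 kcal/mol, which counts as about the same. For the second solvent, going from the gas phase to the SMD (solvation model based on density) continuum model of toluene at B3LYP-D3(BJ)/def2-SVP, in electronic energy, moves the barrier, counted from the separated molecules, by 0.3 kcal/mol, which counts as about the same.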